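Which bonds change in the step `COC[C:8](c1ccc(OC)cc1)=[O+:2][BH3-:5]>>COC[C@H:8](c1ccc(OC)cc1)[O:2][BH2:5]`, and what is each molecule on its two sides?

The bond H5-C8 has to be made and the bond B5-H5 has to be broken. As drawn, from left to right, this step is a hydride shift from boron to carbon in the Lewis adduct of a borane and a carbonyl compound.

The reactant side holds one molecule, a ketone whose oxygen O2 carries a borane unit. In the drawing, O2 bears a formal positive charge and B5 a formal negative charge. B5 holds three hydrogens, and H5 is the one that changes partner. The new bond H5-C8 forms at the carbonyl carbon, which also carries a methoxymethyl chain, joined through its methylene carbon, and a six-membered aromatic ring with a methoxy group in the para position. The bond C8-O2, drawn double on the reactant side, drops to a single bond.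

The product side also holds one molecule, an alkoxyborane. B5 has two hydrogens here, and neither O2 nor B5 bears a formal charge. The new bond H5-C8 turns C8 into a stereocentre, and the product is drawn as one configuration at that carbon. The alcohol oxygen of this product is O2, which is capped by the boron atom B5.

The geometries, the harmonic frequencies and the energies all come from one level, B3LYP-D3(BJ)/def2-SVP in the gas phase; in this class one molecule becomes another; for both reaction energies the reactant side's energy is taken off the product side's: a difference between the reactant and the product, each at its lowest located minimum. For this step the calculation gives a reaction energy of -28.5 kcal/mol in electronic energy and of -26.7 kcal/mol with zero-point energy: its correction is +1.8 kcal/mol. Zero-point energy is what vibrations hold even at absolute zero; no molecule is gained or lost here, so the correction reflects stiffer or softer vibrations, not more or fewer of them. Over all 14,077 computed steps in which one molecule becomes another, whatever their class, none larger than 26 non-hydrogen atoms, the median correction is 0.0 kcal/mol, four in five from -0.9 kcal/mol to +1.8 kcal/mol; for a step whose class is not counted, that gives: the electronic reaction energy as it stands, margin 1.8 kcal/mol. Narrowed to this class (253 counted steps) the median correction is +2.6 kcal/mol and four in five fall between +2.1 kcal/mol and +2.8 kcal/mol; this step lies under that range. The finer rule puts the reaction energy with zero-point energy of a further step of the class at its electronic reaction energy plus 2.6 kcal/mol, margin 0.5 kcal/mol (how far that range reaches from its median); such a margin covers the correction alone and says nothing of how accurate either reaction energy is. On this step the coarser rule adds nothing: -28.5 kcal/mol against -26.7 kcal/mol computed, 1.8 kcal/mol apart, inside the coarser rule's margin of 1.8 kcal/mol. The class's rule yields -28.5 kcal/mol plus 2.6 kcal/mol, that is -25.9 kcal/mol, and leaves 0.8 kcal/mol to the computed -26.7 kcal/mol: outside the class's margin of 0.5 kcal/mol; of the two the class's rule lands nearer.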